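What could the forecaster see? It had the structures, the bonds that change and the question put to it, and it had no number from the calculation. You start from the same drawing: `c1(ccccc1Nc1nc(Nc2[cH:9][cH:6][c:2](N3CCN(CC3)C)nc2OC)ncc1Cl)NC(=O)/C=C/C.[CH3:1]>>c1(Nc2ccccc2NC(/C=C/C)=O)c(cnc(n1)NC1=[CH:9][C@H:6]([C:2](N2CCN(CC2)C)N=C1OC)[CH3:1])Cl`.

The drawing shows an attack of a small carbon radical on a ring carbon of a six-membered aromatic ring.

Read the drawing with care. The ring has six atoms, and one of them is a nitrogen. C2 carries the piperazine ring, C6 and C9 each carry one hydrogen, and C6 sits between C2 and C9. C1 is the carbon of the methyl radical. Between the two sides, C6-C1 forms, and C6-C2 and C9-C6 each drop to a single bond. In the product, C6 holds C1 as well as its hydrogen.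

What would you reason from this alone? The forecaster reasoned that the new bond would partly pay for what the ring would give up. It expected a clearly exothermic step and an early transition state with the forming bond long. The forecaster argued that the nitrogen on C2 would help, because C2 should carry much of the odd electron. The methoxy group should help a little too. The forecaster judged that a nearly neutral methyl radical would gain no polar advantage from the ring's three donors and might lose a little. The forecaster assumed that the remote groups would have a weak effect. It concluded that the barrier should lie slightly under that of addition to a simple arene.

Now for the calculation. For what comes next, the zero is the separate molecules, with gas-phase electronic energy. The source of structures and energies is OrbMol v2, which is a neural network potential.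

How high is the step? The calculation arrives at a barrier that comes to 12.5 kcal/mol. The blind guess of 8.0 kcal/mol for the barrier lies 4.5 kcal/mol under the calculated value. Next comes a reaction energy of -13.9 kcal/mol between the separated, relaxed molecules of both sides. The barrier comes from a single starting conformer.

What happens in the ring? Take the two ring bonds at C6: the reactant shows C6-C2 of length 1.40 Å at the reactant end and C9-C6 at 1.39 Å at the reactant end. The saddle point has C6-C2 at 1.42 Å at the saddle point and C9-C6 at 1.41 Å at the transition state. The product has C6-C2 at 1.51 Å at the path's end, C9-C6 at 1.50 Å at the product end of the path and C6-C1 at 1.54 Å at the path's end.

And the new bond at the saddle point? The computed structure shows C6-C1 at 2.19 Å in the transition state. The guess of 2.28 Å for C6-C1 is 0.09 Å longer than the calculated value. The potential imitates ωB97M-V in def2-TZVPD. A shift fitted to DFT on similar steps raised the energy of the separated reactants by four tenths of a kcal/mol.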